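Student: Which bonds change when this aldehyde closes into a ring, and what stands at each atom involved?

Tutor: Let us read the drawing of the step, `CC(C)(O[CH2:6]O)[CH:3]=[O:1]>>CC1(C)O[CH:6](O)[CH:3]1[OH:1]`, and take the groups one at a time. C3 is the aldehyde carbon: it carries O1 through a double bond, one hydrogen of its own, and a link to a neighbouring carbon that bears two methyl groups. That neighbouring carbon has no hydrogen, and its fourth bond goes to an ether oxygen, which leads on to C6. C6 carries two oxygens, the ether oxygen and a hydroxyl group, and two hydrogens, one of which is H6. The reactant has no ring as drawn, and neither molecule carries a formal charge. The steps of its class are taken from two public data sets and computed anew: those in which the same pattern of bonds between the same elements forms, breaks and changes in order.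

Now take the changes one bond at a time. Two bonds form and one breaks, and a fourth bond changes its order. C6-C3 forms, joining two carbons that the reactant holds apart, with the ether oxygen and the carbon bearing the methyl groups between them. O1-H6 forms and C6-H6 breaks: H6 leaves C6 and ends on O1. C3-O1 drops to a single bond. No bond at the two methyl groups changes, and the hydroxyl group on C6 stays in place. At the saddle point, the reacting atoms form a ring of four atoms.

The product, `CC1(C)O[CH:6](O)[CH:3]1[OH:1]`, is new by its ring of four atoms, closed by C6-C3 through the ether oxygen and the carbon with the methyl groups. C3 now bears a hydroxyl group, and C6 bears two oxygens and one hydrogen.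

Both barriers are electronic energies in the gas phase, counted from the minimum at the reactant end of the path, on geometries from B3LYP-D3(BJ)/def2-SVP. The barrier of this step: 84.4 kcal/mol at M06-2X/def2-TZVP; 83.0 kcal/mol at ωB97M-V/def2-TZVP; the move, -1.4 kcal/mol. Of its class 95 steps are computed alike: for them that move has a median of -0.4 kcal/mol, and eight of ten lie between -1.8 kcal/mol and +0.6 kcal/mol: this step lies inside that span. Between M06-2X/def2-TZVP and ωB97M-V/def2-TZVP the class's median move is small, -0.4 kcal/mol: on a next step of this class computed alike it is the allowance that counts: 1.4 kcal/mol around the barrier at M06-2X/def2-TZVP with the median added, as in eight of ten or more of these steps. For this step the sum is 84.0 kcal/mol and the barrier at ωB97M-V/def2-TZVP 83.0 kcal/mol: 1.0 kcal/mol apart, within the allowance; taken as it is, the barrier at M06-2X/def2-TZVP misses that at ωB97M-V/def2-TZVP by 1.4 kcal/mol; this step is itself among the 95 steps counted.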